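Notes to self on a blind forecast for an amine swap. What the forecaster could see: the two reactants `[H]/N=[C:5](\C)[NH2:3]` and `C#[C:2][N:4](C)C`, the two products `[H]/N=[C:5](\C)[N:4](C)C` and `C#[C:2][NH2:3]`, and the list of bonds that change. What it could not see: any number from the calculation, whether energy, length or bond order.

Reading the drawings myself. In the reactants the amino nitrogen N3 is bonded to C5, the carbon that also bears the imine nitrogen and a methyl group. The dimethylamino nitrogen N4 is bonded to C2, one carbon of the triple bond. In the products the two nitrogens have changed places. N4-C5 forms and C2-N3 forms. C5-N3 breaks and N4-C2 breaks. The reacting atoms C2, N3, C5 and N4 make a ring of four atoms at the transition state.

Now the forecast, in short. The forecaster reasoned that two carbon-nitrogen bonds with some double-bond character would have to give up their hold in one four-membered arrangement. It expected no help from a hydrogen relay or a catalyst. The forecaster judged such a ring to be poorly set up electronically, so it expected the barrier to be high. Some relief was expected from C5, which the forecaster pictured as able to accept the N4 lone pair. Against that, the forecaster argued that N4 would be a weak nucleophile, since it thought the lone pair to be spread into the triple bond. It also reasoned that N4 would have to become nearly four-coordinate at the saddle point.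

On the look of the transition state, the forecaster reasoned that the bond types would be the same on both sides, so the reaction energy should be near zero. From this the forecaster concluded that the transition state should be central.

On the two bonds at N4, the forecaster thought that addition to the amidine carbon might be somewhat further along. It therefore guessed the forming N4-C5 to be the shorter of the two and the breaking N4-C2 the longer.

The saddle point and the energies are the RGD1 data set's: electronic energies at B3LYP-D3/TZVP in the gas phase, each side as the set optimised it, each molecule on its own. The set assigned the saddle point to this reaction with a trained classifier and reports no path followed from it at a DFT level. Bond orders (Wiberg, IAO basis) and IAO charges are ours, at B3LYP-D3(BJ)/def2-SVP on the set's geometries.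

Geometry comes before the energies. For the new bond at the amidine carbon, the optimised saddle point has an N4-C5 distance of 1.78 Å at the transition state. The forecast of 1.70 Å for N4-C5 was 0.08 Å too short, which counts as a hit. The old bond from the same nitrogen to the alkyne carbon comes out with an N4-C2 distance of 1.49 Å. As for that bond, the forecast of 1.80 Å for N4-C2 was 0.31 Å too long.

The other two sides of the ring belong to N3. Here the structure shows a C2-N3 distance of 1.50 Å and a C5-N3 distance of 1.75 Å. Worth keeping in mind for the ring as a whole: N4-C2 at the transition state, 1.49 Å, is shorter than C5-N3, 1.75 Å.

Bond orders next, in pairs. For the two forming bonds, the bond order of N4-C5 at the transition state, 0.57, is smaller than that of C2-N3, 0.85. For the two breaking bonds, the bond order of N4-C2 at the transition state, 0.87, is larger than that of C5-N3, 0.58.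

How much of its change has each bond made at this one picture? At C5: N4-C5 has made 55% of its change in bond order at the transition state, and C5-N3 has made 50% of its change in bond order. At C2: C2-N3 has made 75% of its change in bond order, and N4-C2 has made 26% of its change in bond order. Over the whole ring, on average the four forming and breaking bonds stand at 52% of their change in bond order. On where the saddle point stands between the two sides: the blind forecast that the transition state would be central holds: the transition state is central.

Then the energies. The two sides differ by a 2.1 kcal/mol reaction energy. For the way back there is a reverse barrier above the separate products that comes to 62.2 kcal/mol. In the forward direction the calculation gives a barrier of 64.4 kcal/mol above the separate reactants. Verdict for my calibration list: the blind forecast of 70.0 kcal/mol for the barrier was 5.6 kcal/mol too high.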